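Which bonds have to be made and broken, and between which named atoms, in `C[N+:1](C)([O-:2])[CH:4]1CC(C(F)(F)F)(C(F)(F)F)[CH2:9]1>>C[N:1](C)[OH:2].FC(F)(F)C1(C(F)(F)F)C[CH:4]=[CH:9]1`?

As drawn, from left to right, this step is a Cope elimination. H9-O2 forms, H9-C9 breaks and C4-N1 breaks.

What bears these atoms in the reactant? The reactant `C[N+:1](C)([O-:2])[CH:4]1CC(C(F)(F)F)(C(F)(F)F)[CH2:9]1` is one molecule, neutral overall, with formal charges on two bonded atoms: N1 is positive and O2 is negative. N1 carries two methyl groups, O2 and C4. C4 belongs to a ring of four carbon atoms and holds one hydrogen beside N1.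

Where does H9 stand? H9 is one of the two hydrogens on C9, a methylene carbon of the ring and a direct neighbour of C4. On its other side C9 is bonded to the ring carbon that bears two trifluoromethyl groups. The fourth ring atom is a second methylene carbon, which closes the ring at C4.

What is new in the products? In `C[N:1](C)[OH:2]`, N1 is neutral and O2 bears the former H9 as a hydroxyl group on nitrogen. In `FC(F)(F)C1(C(F)(F)F)[CH:9]=[CH:4]C1`, C9-C4 rises to a double bond inside the four-membered ring, and C4 and C9 each bear one hydrogen.

Counted from the reactant at its lowest located minimum: electronic energies, gas phase, geometries from B3LYP-D3(BJ)/def2-SVP throughout. This step's barrier is 23.5 kcal/mol at B3LYP-D3(BJ)/def2-SVP and 26.5 kcal/mol at B3LYP-D3(BJ)/def2-TZVP: it moves by +3.0 kcal/mol. The moves of 81 steps computed alike in its class have the median +2.8 kcal/mol; eight of ten moves range from +1.5 kcal/mol to +3.7 kcal/mol: this step lies inside that span. For a next step computed alike, put the B3LYP-D3(BJ)/def2-TZVP barrier at the B3LYP-D3(BJ)/def2-SVP barrier plus the class's median, allowance 1.3 kcal/mol: the sum lay that near in eight of ten or more of the steps counted. If nothing is added, this step's barrier at B3LYP-D3(BJ)/def2-SVP is 3.0 kcal/mol off the one at B3LYP-D3(BJ)/def2-TZVP; with the median added the sum reads 26.3 kcal/mol and misses by 0.2 kcal/mol: within the allowance. The 81 steps counted do not include this step.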